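Look first at what sits on the reacting atoms, as you would on the board. In `[CH2:4]=[N+:7]([O-:2])c1ccccc1`, N7 carries a phenyl ring, O2 and the methylene carbon C4. In `[CH2:1]=[C:8](C)[N+](=O)[O-]`, C8 carries a methyl group and a nitro group, while C1 is a plain methylene end. Put the two side by side and you have the whole step: `c1ccc([N+:7](=[CH2:4])[O-:2])cc1.C[C:8]([N+](=O)[O-])=[CH2:1]>>C[C@:8]1([N+](=O)[O-])[CH2:4][N:7](c2ccccc2)[O:2][CH2:1]1`. The step drawn here, read from left to right, is a 1,3-dipolar cycloaddition of a nitrone to an alkene. Which bonds change? C4-C8 and O2-C1 form, and C4-N7 and C8-C1 each drops to a single bond. The product `C[C@@]1([N+](=O)[O-])CON(c2ccccc2)C1` carries a ring of five atoms.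

What should you make of these groups? The forecaster reasoned that the nitro group would lower the acceptor level of the alkene. It thought the phenyl group on N7 would raise the barrier slightly. Bonding to a fully substituted C8 was expected to cost extra energy. For the reaction energy, the forecaster reasoned that turning two pi bonds into two sigma bonds should release energy. The forecaster assumed that the lost conjugation between nitro group and alkene would trim that release, and that the new quaternary carbon would trim it too.

Now to the calculation, and first its convention: unless something else is named, barriers are counted from the separated molecules and given in electronic energy, in the gas phase, at ωB97M-V/def2-TZVP//B3LYP-D3(BJ)/def2-SVP. How high is the saddle point on that count? The calculation arrives at a barrier that comes to 5.2 kcal/mol in electronic energy above the separated molecules at ωB97M-V/def2-TZVP//B3LYP-D3(BJ)/def2-SVP in the gas phase. The blind forecast of 13.0 kcal/mol for the barrier in electronic energy above the separated molecules at ωB97M-V/def2-TZVP//B3LYP-D3(BJ)/def2-SVP in the gas phase lies 7.8 kcal/mol over the calculated value.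

That is the bare electronic energy, so what happens as you dress it? Zero-point energy comes in next, and the saddle point carries a barrier that comes to 6.9 kcal/mol in electronic energy with zero-point energy above the separated molecules at ωB97M-V/def2-TZVP//B3LYP-D3(BJ)/def2-SVP in the gas phase. The enthalpy of activation is the enthalpy difference between the saddle point and the starting molecules, with vibrational zero-point and thermal energy included. On that footing you get a barrier that comes to 6.4 kcal/mol in enthalpy above the separated molecules at ωB97M-V/def2-TZVP//B3LYP-D3(BJ)/def2-SVP in the gas phase. The harmonic treatment of free energy brings a barrier that comes to 20.3 kcal/mol in free energy (harmonic, 1 atm) above the separated molecules at ωB97M-V/def2-TZVP//B3LYP-D3(BJ)/def2-SVP in the gas phase. Treat the low modes after Grimme and you have a barrier that comes to 20.9 kcal/mol in free energy (low modes after Grimme, 1 atm) above the separated molecules at ωB97M-V/def2-TZVP//B3LYP-D3(BJ)/def2-SVP in the gas phase. Change the standard state and the harmonic treatment stands at a barrier that comes to 18.4 kcal/mol in free energy (harmonic, 1 M) above the separated molecules at ωB97M-V/def2-TZVP//B3LYP-D3(BJ)/def2-SVP in the gas phase. The Grimme treatment at that standard state brings a barrier that comes to 19.0 kcal/mol in free energy (low modes after Grimme, 1 M) above the separated molecules at ωB97M-V/def2-TZVP//B3LYP-D3(BJ)/def2-SVP in the gas phase.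

Where does the count begin? Everything so far begins at the separated molecules. A second starting point yields a barrier that comes to 11.7 kcal/mol in electronic energy above the complex of the two partners at ωB97M-V/def2-TZVP//B3LYP-D3(BJ)/def2-SVP in the gas phase. In the Grimme treatment it yields a barrier that comes to 14.2 kcal/mol in free energy (low modes after Grimme, 1 M) above the complex of the two partners at ωB97M-V/def2-TZVP//B3LYP-D3(BJ)/def2-SVP in the gas phase.

Where does the step lead? The path ends with a -31.5 kcal/mol reaction energy in electronic energy between the minima at the two ends of the path at ωB97M-V/def2-TZVP//B3LYP-D3(BJ)/def2-SVP in the gas phase. The same path shows a -26.1 kcal/mol reaction energy in electronic energy between the minima at the two ends of the path at B3LYP-D3(BJ)/def2-SVP in the gas phase. The two sides show a -38.4 kcal/mol reaction energy in electronic energy between the separate, relaxed molecules of the two sides at ωB97M-V/def2-TZVP//B3LYP-D3(BJ)/def2-SVP in the gas phase. The blind forecast of -29.0 kcal/mol for the reaction energy in electronic energy between the separate, relaxed molecules of the two sides at ωB97M-V/def2-TZVP//B3LYP-D3(BJ)/def2-SVP in the gas phase lies 9.4 kcal/mol over the calculated value.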